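`O=[C:6]1[CH2:8][C@H:2](c2ccc(C(F)(F)F)cc2)[O:4]1`

Notes to self on this ring-opening step. C2 carries one hydrogen and a phenyl ring, and that phenyl ring has a trifluoromethyl group at its para position. C2 is also bonded to O4 and C8. C8 is a methylene carbon with two hydrogens, bonded to C2 and C6. C6 is the carbonyl carbon, with its exocyclic oxygen doubly bonded and a single bond to O4. The drawn reactant is a four-membered cyclic ester, a ring of three carbons and one oxygen. C2 is the only stereocentre drawn, and the products have none.

The step to think through is `O=[C:6]1[CH2:8][C@H:2](c2ccc(C(F)(F)F)cc2)[O:4]1>>O=[C:6]=[O:4].FC(F)(F)c1ccc([CH:2]=[CH2:8])cc1`. Counting bonds across the arrow, C8-C6 breaks and C2-O4 breaks, so two opposite ring bonds are lost. The remaining two ring bonds stay and change: C8-C2 rises to a double bond, which gives the alkene, and O4-C6 rises to a double bond, which gives carbon dioxide its other carbon-oxygen double bond. Nothing outside the ring changes its connections: the carbonyl oxygen stays on C6 and the aryl group stays on C2. One molecule becomes two. C6 and O4 leave as carbon dioxide, while C2 and C8 stay with the aryl group as the substituted styrene. The question to settle now is how high the barrier for this step stands.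

No structure was relaxed in a solvent: each number there rests on single points at the gas-phase geometries and is set against the gas phase; energies are electronic, at B3LYP-D3(BJ)/def2-SVP, the barrier counted from the minimum at the reactant end of the path; 0.5 kcal/mol or less counts as about the same. For this extrusion of carbon dioxide, the calculation finds a barrier of 33.7 kcal/mol in the gas phase. C6 ends up in carbon dioxide, double-bonded to both oxygens. Acetonitrile lowers the barrier by 5.0 kcal/mol in the conductor-like model and lowers it by 4.4 kcal/mol in SMD. C8 ends up as the terminal methylene carbon of the alkene. Toluene lowers the barrier by 2.6 kcal/mol in the conductor-like model and lowers it by 2.0 kcal/mol in SMD. C2 ends up as the alkene carbon bearing the aryl group. Of the two solvents in the conductor-like model, acetonitrile gives the lower barrier, by 2.4 kcal/mol. Charges are IAO charges. The labelled atoms are C2, the ring carbon bearing the aryl group, C8, the methylene carbon, C6, the carbonyl carbon, and O4, the ring oxygen; at them C8-C6 and C2-O4 break, while C8-C2 and O4-C6 each rise to a double bond. The labelled atoms bear 0.22 e more charge, whatever its sign, at the transition state than at the reactant end of the path. Take 100 steps computed alike whose labelled atoms bear over 0.10 e more charge, signs aside, at the transition state: acetonitrile in the conductor-like model lowers the barrier in 64 of them, leaves it about the same in 21 and raises it in 15; this step is among the 64 with the lower barrier; in SMD acetonitrile lowers this step's barrier. With the geometries unchanged, a better level, ωB97M-V/def2-TZVP, gives this step a gas-phase barrier of 40.7 kcal/mol.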